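Student: What barrier should I write down for this step, `[C@H]1([C@@]([NH+:4]2CCCC2)([O-:10])OCC(F)(F)F)C(S(=O)(=O)[C@@H]2/C(=C\c3ccccc3)C(=O)N12)(C)C.c1ccc[c:7]([nH:5]1)=[O:1]>>[OH:10][C@@]([C@@H]1N2C(/C([C@H]2S(C1(C)C)(=O)=O)=C/c1ccccc1)=O)([N:4]1CCCC1)OCC(F)(F)F.c1cc[c:7]([n:5]c1)[OH:1]`, and how does its transition state look?

Tutor: On seeing these structures, the forecaster thought of a shuttle: the pyridone should hand H5 to O10 while O1 should take H4 from N4. The forecaster reasoned that both proton sites belonged to one carbon, so the pyridone could span them with ease.

Take the barrier first, as the forecaster did. The forecaster argued that charges separated on atoms bound to the same carbon would be very unfavourable in the gas phase. It concluded that the substrate should be a high-energy species in a shallow minimum. It pictured O10 as attracted directly to the ammonium hydrogen. Neutralising those charges should release much energy, even after the pyridone pays for becoming what the forecaster mistook for its less favourable tautomer; in the gas phase the free hydroxy form is in fact slightly the more stable. The trifluoroethoxy group was thought to temper the basicity of O10 only slightly. Whatever barrier remained should be mostly the cost of compressing the ring around the protons and of moving two light atoms.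

Now the look of the transition state. The forecaster expected both protons to move in one concerted but asynchronous act. It reasoned that O10 was the strongest base present and that H5 was fairly acidic. H5 should therefore lie closer to O10 than to N5, and the O10-H5 bond should be close to formed but clearly long. The forecaster thought that O1 would become a good acceptor only once N5 had lost H5. H4 should therefore be stretched but should stay nearer N4.

Now to the calculation, and first to what the step is.

The drawing shows a proton relay by way of 2-pyridone which converts a zwitterionic tetrahedral adduct into the neutral one.

The source of both energies and geometries is a neural network potential, OrbMol v2.

Barriers count from the starting minimum, in gas-phase electronic energy; at the start of the path the molecules lie together as a single complex.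

For the energy of the step as a whole, the calculation shows a reaction energy that comes to -1.9 kcal/mol between the path's two minima, the products staying together as one complex. At this level and between these minima, the step releases less energy than the forecaster expected. Your first question concerns the climb, and here the step has a barrier that comes to 4.1 kcal/mol. The blind forecast of 3.0 kcal/mol for the barrier came out 1.1 kcal/mol too low. The barrier counts from one conformer and arrangement of the partners, and a lower one may exist.

Your second question is about geometry, so let us go through the bonds to hydrogen one at a time. Wiberg bond orders were taken from GFN2-xTB.

Take the pyridone first. Between the two sides of the step, N5-H5 breaks and H4-O1 forms. For N5 the reference is N5-H5 measuring 1.05 Å at the path's start. Beside it stand N5-H5 measuring 1.34 Å in the transition state and N5-H5 with a bond order of 0.37. The reference for O1 is H4-O1 measuring 1.00 Å at the product end of the path. Opposite that we have H4-O1 at 1.52 Å at the transition state and H4-O1 with a bond order of 0.18. The exocyclic bond from C7 to O1 appears as O1-C7 with a bond order of 1.38.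

Turn now to the adduct, which holds the other two bonds. For O10 the reference is O10-H5 measuring 0.99 Å at the product end. Next to it we find O10-H5 with a bond order of 0.50 at the saddle and O10-H5 measuring 1.16 Å at the saddle point. The guess of 1.17 Å for O10-H5 came out 0.01 Å too long.

The nitrogen N4 remains, the atom that carries H4 in the substrate. Here the reference is N4-H4 measuring 1.04 Å at the reactant end of the path. Set beside it are N4-H4 with a bond order of 0.71 in the transition structure and N4-H4 measuring 1.09 Å at the saddle. The guess of 1.22 Å for N4-H4 lay 0.13 Å too long. The potential stands in for ωB97M-V/def2-TZVPD. To match DFT on steps of this kind, the energy of the saddle point was lowered by three tenths of a kcal/mol. Zero-point energy is left out of the electronic energies, and a hydrogen moves in this step.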